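Look at the groups around the reacting atoms in `CC(C)c1cc[c:4]([O:8][C:7](C)=[S:2])cc1>>CC(C)c1cc[c:4]([S:2][C:7](C)=[O:8])cc1`. On the left, C4 is a carbon of a benzene ring, and the isopropyl group stands across the ring from it. C4 carries O8, and O8 is joined to C7. C7 bears a methyl group and a double bond to S2. On the right, S2 sits on C4, O8 is the doubly bonded atom on C7, and the methyl group is still in place.

Which bonds must change? C4-S2 forms and C4-O8 breaks. O8-C7 rises to a double bond, and C7-S2 drops to a single bond. The step drawn here, read from left to right, is a 1,3 shift of an aryl group from oxygen to sulfur in O-aryl thiono compounds.

Three questions stay open. How high is the barrier to this shift? How far does that number differ from level to level? What energy separates the two ends of the step?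

The structures come from one level. The saddle point and the minima on both sides were optimised at B3LYP-D3(BJ)/def2-SVP, and every other level here is a single point on those structures. The setting, unless another is named: electronic energy, B3LYP-D3(BJ)/def2-SVP, the gas phase, with a barrier measured from the reactant at its lowest located minimum.

What does each of the other levels do to the barrier? One level keeps the functional of the geometry's level and carries another basis set. With B3LYP-D3(BJ)/def2-SVP as the reference, B3LYP-D3(BJ)/6-31G(d)//B3LYP-D3(BJ)/def2-SVP moves the barrier, counted from the reactant at its lowest located minimum, by no more than 0.6 kcal/mol, in electronic energy in the gas phase: the two values count as about the same. Two levels share a second functional, the first of them on the basis set of the geometry's level. With B3LYP-D3(BJ)/def2-SVP as the reference, PBE0-D3(BJ)/def2-SVP//B3LYP-D3(BJ)/def2-SVP moves the barrier, counted from the reactant at its lowest located minimum, by no more than 1.0 kcal/mol, in electronic energy in the gas phase: the two values count as about the same. The second of the pair carries another basis set. With B3LYP-D3(BJ)/def2-SVP as the reference, PBE0-D3(BJ)/def2-TZVP//B3LYP-D3(BJ)/def2-SVP moves the barrier, counted from the reactant at its lowest located minimum, by no more than 0.9 kcal/mol, in electronic energy in the gas phase: the two values count as about the same. The remaining level differs in functional and in basis set alike. With B3LYP-D3(BJ)/def2-SVP as the reference, M06-2X/6-311+G(d,p)//B3LYP-D3(BJ)/def2-SVP gives a barrier, counted from the reactant at its lowest located minimum, that is 4.3 kcal/mol higher, in electronic energy in the gas phase.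

How high, then, does the saddle point stand at each level? The reference value is a 42.5 kcal/mol barrier at B3LYP-D3(BJ)/def2-SVP in the gas phase, in electronic energy, above the reactant at its lowest located minimum. Beside it stands a 41.9 kcal/mol barrier at B3LYP-D3(BJ)/6-31G(d)//B3LYP-D3(BJ)/def2-SVP in the gas phase, in electronic energy, above the reactant at its lowest located minimum. The second functional brings a 43.5 kcal/mol barrier at PBE0-D3(BJ)/def2-SVP//B3LYP-D3(BJ)/def2-SVP in the gas phase, in electronic energy, above the reactant at its lowest located minimum. Its partner level has a 41.6 kcal/mol barrier at PBE0-D3(BJ)/def2-TZVP//B3LYP-D3(BJ)/def2-SVP in the gas phase, in electronic energy, above the reactant at its lowest located minimum. The remaining level gives a 46.8 kcal/mol barrier at M06-2X/6-311+G(d,p)//B3LYP-D3(BJ)/def2-SVP in the gas phase, in electronic energy, above the reactant at its lowest located minimum.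

Now the two ends of the step, with the levels in the same sequence. The reference level has a reaction energy of -11.1 kcal/mol at B3LYP-D3(BJ)/def2-SVP in the gas phase, in electronic energy, between the reactant and the product, each at its lowest located minimum. Next stands a reaction energy of -10.4 kcal/mol at B3LYP-D3(BJ)/6-31G(d)//B3LYP-D3(BJ)/def2-SVP in the gas phase, in electronic energy, between the reactant and the product, each at its lowest located minimum. The pair that shares the second functional opens with a reaction energy of -11.2 kcal/mol at PBE0-D3(BJ)/def2-SVP//B3LYP-D3(BJ)/def2-SVP in the gas phase, in electronic energy, between the reactant and the product, each at its lowest located minimum. Its other member brings a reaction energy of -13.5 kcal/mol at PBE0-D3(BJ)/def2-TZVP//B3LYP-D3(BJ)/def2-SVP in the gas phase, in electronic energy, between the reactant and the product, each at its lowest located minimum. The sequence closes with a reaction energy of -10.9 kcal/mol at M06-2X/6-311+G(d,p)//B3LYP-D3(BJ)/def2-SVP in the gas phase, in electronic energy, between the reactant and the product, each at its lowest located minimum.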